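`COc1ccc([C:7]#[N+:6][CH2-:8])cc1.C[C:3]#[CH:1]`

As drawn, both members share the nitrile ylide `[CH2-:8][N+:6]#[C:7]c1ccc(OC)cc1`, whose C7 carries a methoxyphenyl ring and whose C8 is an unsubstituted methylene end, with N6 between them. The alkyne partner has a terminal carbon, C1, bearing hydrogen, and a second carbon, C3, bearing a methyl group in `[CH:1]#[C:3]C` and a methylthio group in `[CH:1]#[C:3]SC`. C7-C1 and C8-C3 form as new bonds, and C1-C3 and C7-N6 each drop to a double bond. The product `COc1ccc([C:7]2=[N:6][CH2:8][C:3](C)=[CH:1]2)cc1` holds a five-membered ring, as does `COc1ccc([C:7]2=[N:6][CH2:8][C:3](SC)=[CH:1]2)cc1`. The one change between the members therefore sits directly on C3, an atom that gains a bond.

From the structures, the forecaster expected the methyl group to leave the alkyne essentially unactivated. The forecaster reasoned that the methylthio group would bring the alkyne's empty orbital down in energy. It thought the sulfur-carbon bonds carried low-lying empty orbitals able to take up density from the approaching carbanion. It also expected the sulfur lone pair to disperse charge gathering in the forming ring. The forecaster concluded that the methylthio member would have the lower barrier. The forecaster expected a definite figure for the gap, reasoning that a group on one of the two attacked carbons would limit it.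

What follows is electronic energy at ωB97M-V/def2-TZVP on geometries from B3LYP-D3(BJ)/def2-SVP in the gas phase wherever nothing else is named, with each barrier counted from the separated molecules. On the direction of the effect, the blind forecast that the methylthio member would have the lower barrier holds: the barrier in electronic energy above the separated molecules at ωB97M-V/def2-TZVP//B3LYP-D3(BJ)/def2-SVP in the gas phase for the methylthio member, 5.2 kcal/mol, is lower than that for the methyl member, 10.6 kcal/mol. The blind forecast of 2.0 kcal/mol for the gap by which the methylthio member would lie below the other, both barriers taken in electronic energy above the separated molecules at ωB97M-V/def2-TZVP//B3LYP-D3(BJ)/def2-SVP in the gas phase, came out 3.4 kcal/mol too small. From the methyl member to the methylthio member, the barrier in electronic energy above the separated molecules at ωB97M-V/def2-TZVP//B3LYP-D3(BJ)/def2-SVP in the gas phase of the methylthio member lies 5.4 kcal/mol below that of the methyl member.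

The two transition states can now be set side by side, and by bond order is meant the Wiberg bond order in the IAO basis, by charge the IAO charge, at B3LYP-D3(BJ)/def2-SVP. The group stands on C3. The bond to ask about is therefore the new one at that atom, C8-C3. Here C8-C3 has made 20% of its change in bond order at the transition state of the methyl member, and C8-C3 has made 15% of its change in bond order at the transition state of the methylthio member. In the methyl member, C8-C3 and C7-C1 are about equally far along at the transition state of the methyl member. Across the rest of the reacting atoms, the two members are about the same in the share of its change in bond order that C7-C1 has made, the charge on C7, the charge on C8 and the charge on C1, all at the transition state. The atom that carries the group is the remaining one to examine: the charge on C3 at the transition state of the methyl member, -0.06 e, is more positive than that at the transition state of the methylthio member, -0.25 e. As for the position of the saddle point along the path, the transition state is early in both members.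

Where the step ends, the reaction energy in electronic energy between the separate, relaxed molecules of the two sides at ωB97M-V/def2-TZVP//B3LYP-D3(BJ)/def2-SVP in the gas phase for the methyl member, -94.9 kcal/mol, is higher than that for the methylthio member, -98.9 kcal/mol. A second pair of barriers stands beside the first: the barrier in electronic energy above the separated molecules at B3LYP-D3(BJ)/def2-SVP in the gas phase for the methyl member, 7.8 kcal/mol, is higher than that for the methylthio member, 2.0 kcal/mol.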